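The ring in which the bonds change at the saddle point of `Clc1cccc([N:5]=[N+:9]=[N-:6])c1.C[C:2]#[CH:3]>>C[c:2]1[n:5](-c2cccc(Cl)c2)[n:9][n:6][cH:3]1` holds five atoms: N5, N9, N6, C3 and C2. As drawn, from left to right, this step is a 1,3-dipolar cycloaddition of an azide to an alkyne. In the azide, N5 carries the chlorophenyl ring, N9 stands in the middle of the nitrogen chain with a formal positive charge, and N6 ends the chain with a formal negative charge. In the alkyne, C2 carries the methyl group and C3 carries the hydrogen. Two bonds form in the step, N5-C2 and N6-C3. Each end of the nitrogen chain is therefore bound to one alkyne carbon in the product. There C2, with its methyl group, is bonded to N5, which bears the chlorophenyl ring, and C3, with its hydrogen, is bonded to N6.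

The saddle point and the minima on both sides were optimised at B3LYP-D3(BJ)/def2-SVP, and every other level named here is a single point on those geometries. What does going from the geometry's own level to each of the others do to the barrier of this one saddle point? What is the barrier at each level? And what energy separates the two sides of the step? The setting, unless another is named: electronic energy, B3LYP-D3(BJ)/def2-SVP, the gas phase, with a barrier measured from the separated molecules.

Two of the other levels differ from the geometry's own level in the basis set alone. For the first of these, set against B3LYP-D3(BJ)/def2-SVP, B3LYP-D3(BJ)/6-31G(d)//B3LYP-D3(BJ)/def2-SVP lowers the barrier, counted from the separated molecules, by 2.1 kcal/mol; both barriers are in electronic energy in the gas phase. For the second, set against B3LYP-D3(BJ)/def2-SVP, B3LYP-D3(BJ)/def2-TZVP//B3LYP-D3(BJ)/def2-SVP raises the barrier, counted from the separated molecules, by 3.2 kcal/mol; both barriers are in electronic energy in the gas phase. The remaining two levels differ from the geometry's own level in the functional and in the basis set. For the first of this pair, set against B3LYP-D3(BJ)/def2-SVP, M06-2X/6-311+G(d,p)//B3LYP-D3(BJ)/def2-SVP raises the barrier, counted from the separated molecules, by 5.9 kcal/mol; both barriers are in electronic energy in the gas phase. For the last, set against B3LYP-D3(BJ)/def2-SVP, PBE0-D3(BJ)/def2-TZVP//B3LYP-D3(BJ)/def2-SVP raises the barrier, counted from the separated molecules, by 2.6 kcal/mol; both barriers are in electronic energy in the gas phase.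

How high, then, is the saddle point at each level? The order of levels stays the same, with the geometry's own level at the head. On the geometries optimised at B3LYP-D3(BJ)/def2-SVP, the saddle point's and those of the minima on both sides, the barrier in electronic energy above the separated molecules in the gas phase comes to 14.3 kcal/mol at B3LYP-D3(BJ)/def2-SVP, 12.2 kcal/mol at B3LYP-D3(BJ)/6-31G(d), 17.5 kcal/mol at B3LYP-D3(BJ)/def2-TZVP, 20.2 kcal/mol at M06-2X/6-311+G(d,p) and 16.9 kcal/mol at PBE0-D3(BJ)/def2-TZVP.

The last question concerns the two ends of the step, the separate azide and alkyne on one side and the product with its new bonds N5-C2 and N6-C3 on the other. The geometry's own level gives a reaction energy of -69.4 kcal/mol at B3LYP-D3(BJ)/def2-SVP in the gas phase, in electronic energy, between the separate, relaxed molecules of the two sides. The two levels with another basis set give a reaction energy of -71.9 kcal/mol at B3LYP-D3(BJ)/6-31G(d)//B3LYP-D3(BJ)/def2-SVP in the gas phase, in electronic energy, between the separate, relaxed molecules of the two sides and a reaction energy of -62.2 kcal/mol at B3LYP-D3(BJ)/def2-TZVP//B3LYP-D3(BJ)/def2-SVP in the gas phase, in electronic energy, between the separate, relaxed molecules of the two sides. The remaining pair gives a reaction energy of -69.2 kcal/mol at M06-2X/6-311+G(d,p)//B3LYP-D3(BJ)/def2-SVP in the gas phase, in electronic energy, between the separate, relaxed molecules of the two sides and a reaction energy of -72.8 kcal/mol at PBE0-D3(BJ)/def2-TZVP//B3LYP-D3(BJ)/def2-SVP in the gas phase, in electronic energy, between the separate, relaxed molecules of the two sides.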